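Student: How does the ring in `FC(F)(F)C[C:5]1(CC(F)(F)F)[N:3]=[N:4][CH2:9][S:8]1>>FC(F)(F)C[C-:5](CC(F)(F)F)[S+:8]=[CH2:9].[N:3]#[N:4]` come apart?

Tutor: Start with the bonds, reading the two sides of the drawing against each other. C9-N4 breaks and N3-C5 breaks, and those are the two bonds that have to go. No new connection between separate atoms is drawn. N4-N3 rises to a triple bond as the two nitrogens leave, and C9-S8 rises to a double bond.

The step drawn here, read from left to right, is a loss of dinitrogen from a 2,5-dihydro-1,3,4-thiadiazole to a reactive thiocarbonyl ylide, which goes on to a thiirane in the Barton-Kellogg olefination.

Now look at what surrounds the reacting atoms. The reactant is a five-membered ring. C5 stands between N3 and S8 and carries two methylene groups, each capped by a trifluoromethyl group. C9 is a plain methylene between N4 and S8. S8 stays bonded to both carbons on each side of the arrow. The product is drawn with a formal positive charge on S8 and a formal negative charge on C5.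

That leaves some open questions. Do the two bonds give way in a single event? How long are they at the transition state, and where between reactant and product does it stand? What happens to the charge on the carbons? How high is the climb?

Along the path the bonds change in one stage, and the saddle point has a single imaginary frequency of 454i cm-1. Of the stretching of the two breaking bonds in the imaginary mode, C9-N4 makes up 83%, and of the stretching of the two breaking bonds in the imaginary mode, N3-C5 makes up 17%.

Take the lengths next. The reactant has C9-N4 measuring 1.47 Å at the reactant end of the path and N3-C5 measuring 1.49 Å. The optimised transition state has lengths of 1.89 Å for C9-N4 and 2.12 Å for N3-C5 at the transition state.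

A word on terms helps for the next part: by bond order is meant the Wiberg bond order in the IAO basis, by charge the IAO charge, at B3LYP-D3(BJ)/def2-SVP. C9-N4 has made 47% of its change in bond order at the transition state, and N3-C5 has made 56% of its change in bond order. The two breaking bonds have made 52% of their change in bond order on average, with a synchronicity of 0.91 at the transition state. This is a central transition state.

Now the carbons that lose their nitrogen partners. The calculation has C5 with a charge of 0.03 e at the reactant end of the path and C5 with a charge of -0.14 e at the transition state. On the other side of the sulfur sits C9 with a charge of -0.26 e at the reactant end of the path and C9 with a charge of -0.38 e at the transition state.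

Then comes the climb itself. For the energies, unless something else is named, barriers are counted from the minimum at the reactant end of the path and given in electronic energy, in the gas phase, at ωB97M-V/def2-TZVP//B3LYP-D3(BJ)/def2-SVP. The step costs a 28.7 kcal/mol barrier in electronic energy above the minimum at the reactant end of the path at ωB97M-V/def2-TZVP//B3LYP-D3(BJ)/def2-SVP in the gas phase.

Where does it end? The computed path closes with a reaction energy of -2.1 kcal/mol in electronic energy between the minima at the two ends of the path at ωB97M-V/def2-TZVP//B3LYP-D3(BJ)/def2-SVP in the gas phase.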